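`c1coc([C:9](/[CH:8]=[CH:4]/CCC[CH:3]=[CH2:6])=[CH2:2])n1`

An oxazole ring sits on C9, joined through the ring carbon that lies between its oxygen and its nitrogen, and C9 also carries a methylene end, C2, by a double bond. The reaction as drawn is `c1coc([C:9](/[CH:8]=[CH:4]/CCC[CH:3]=[CH2:6])=[CH2:2])n1>>c1coc([C:9]2=[CH:8][C@@H:4]3CCC[C@H:3]3[CH2:6][CH2:2]2)n1`. As drawn, from left to right, this step is an intramolecular Diels-Alder reaction.

C9 has a single bond to C8, and C8 has a double bond to C4, so the four carbons C2, C9, C8 and C4 make up the diene, with the oxazole ring on one of its two inner carbons. C2 bears two hydrogens. C8 bears one hydrogen and no other group. C4, the other end of the diene, bears one hydrogen and the tether: three methylene groups in a row that run to C3. C3 bears one hydrogen and has a double bond to C6, a second methylene end, and this pair is the alkene that meets the diene. The tether is the one link between the two parts.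

Two bonds form: C4-C3 and C2-C6. C4-C8 drops to a single bond, C9-C2 drops to a single bond, and C3-C6 drops to a single bond. C8-C9 rises to a double bond. At the saddle point the shape is trans.

The product has a new six-membered carbon ring made of C9, C8, C4, C3, C6 and C2, and the tether closes a five-membered ring on the new C4-C3 bond. C4 and C3 are now stereocentres at the ring fusion, each with one hydrogen, and C2 and C6 are ring methylene groups. The oxazole ring stays on C9, which now has its double bond to C8.

The geometries come from B3LYP-D3(BJ)/def2-SVP; the barriers, electronic energies in the gas phase, count from the reactant at its lowest located minimum. 19.9 kcal/mol at B3LYP-D3(BJ)/def2-SVP, 24.5 kcal/mol at ωB97M-V/def2-TZVP: this step's barrier moves by +4.6 kcal/mol between the two. Of its class 329 steps are computed alike: for them that move has a median of +5.0 kcal/mol, and eight of ten lie between +4.1 kcal/mol and +6.1 kcal/mol: this step lies inside that span. What to allow for on a next step of this class computed alike: 1.1 kcal/mol around the barrier at B3LYP-D3(BJ)/def2-SVP with the class's median added, as in eight of ten or more of these steps. For this step too the sum came within the allowance: 24.9 kcal/mol, 0.4 kcal/mol from its barrier at ωB97M-V/def2-TZVP.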